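`CC(C)[C:3]1=[CH:8][C:9](=O)[C@@H:5]1F>>CC(C)/[C:3]([CH:8]=[C:9]=O)=[CH:5]/F`

`O=[C:9]1[CH:8]=[C:3](c2ccncc2)[C@@H:5]1F>>O=[C:9]=[CH:8]/[C:3](c1ccncc1)=[CH:5]\F`

As drawn, from left to right, either reaction is an electrocyclic ring opening of a cyclobutenone to a vinylketene.

Same in both the isopropyl member and the 4-pyridyl member: a four-membered carbon ring holding a ketone, one ring double bond and a fluorine. C9 is the carbonyl carbon, bonded to C8 and C5. C8 carries a hydrogen and is double-bonded to C3. C5 is the saturated ring carbon, carrying hydrogen and fluorine, and its bond to C3 closes the ring. Going left to right, C9-C5 breaks, which opens the ring. C9-C8 rises to a double bond, C3-C5 rises to a double bond, and C8-C3 drops to a single bond. The oxygen stays on C9. The one change between the members is the group on C3: isopropyl, joined through its methine carbon, in the isopropyl member; a pyridine ring, joined through the carbon opposite its nitrogen, in the 4-pyridyl member. So the group sits on an atom outside the breaking bond, directly next to C5, one end of that bond, and C3 is itself an end of C3-C5 and C8-C3. Each product is an open chain: a ketene end at C9 and C8, a fluorine-bearing alkene end at C5, and the varied group on C3 between them.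

The barriers are told in electronic energy, in the gas phase; for either member a barrier is the height above the reactant at its lowest located minimum; one set of geometries, from B3LYP-D3(BJ)/def2-SVP, serves both levels; gaps of 1.0 kcal/mol or less are left uncalled.

At M06-2X/def2-TZVP, the isopropyl member has a barrier of 37.8 kcal/mol and the 4-pyridyl member one of 35.9 kcal/mol; the 4-pyridyl member's is the lower by 1.9 kcal/mol.

At ωB97M-V/def2-TZVP the barrier is 38.5 kcal/mol for the isopropyl member and 36.9 kcal/mol for the 4-pyridyl member, a gap of 1.6 kcal/mol with the 4-pyridyl member as the lower.

The barriers move by +0.7 kcal/mol for the isopropyl member and by +1.0 kcal/mol for the 4-pyridyl member between M06-2X/def2-TZVP and ωB97M-V/def2-TZVP; the 4-pyridyl member's barrier less the isopropyl member's makes a gap of -1.9 kcal/mol before the change and of -1.6 kcal/mol after, a move of 0.3 kcal/mol.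

Among 350 counted pairs that 307 reactions of the class form, the same change of level moves a barrier by 0.8 kcal/mol in the median and a pair's gap by 0.2 kcal/mol, sizes without sign; eight of ten gaps move by 0.4 kcal/mol or less; where the gap is called at M06-2X/def2-TZVP, in 223 pairs, the order holds at ωB97M-V/def2-TZVP in 205, turns in none and is too close to call in 18; the count holds this pair too.

With a further pair of the class in view, the gap at M06-2X/def2-TZVP stands for the gap at ωB97M-V/def2-TZVP, give or take 0.4 kcal/mol in eight cases of ten; the barriers themselves move at least twice as far: 0.8 kcal/mol in the median against 0.2 kcal/mol; the 0.4 kcal/mol comes from the spread of the gaps' moves and holds nothing of the error of either level.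

This pair's own move of the gap, 0.3 kcal/mol, lies within the 0.4 kcal/mol of eight in ten; and the order stands: the lower barrier is the 4-pyridyl member's at M06-2X/def2-TZVP and at ωB97M-V/def2-TZVP.

How often such an estimate holds was counted on some computed cases of the class; for further cases it may hold less often.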